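Around the reacting atoms of `C[C:1](=[S:8])[O:6][c:3]1ccc(-c2ccco2)cc1` the drawing shows a thiocarbonyl group on one side of an oxygen and a substituted benzene ring on the other. C1 carries a methyl group, a double bond to S8 and a single bond to O6. O6 has two single bonds, one to C1 and one to C3, and C3 is a carbon of the benzene ring. S8 is terminal, bonded to C1 alone. The ring position opposite C3 carries a furan ring, attached through the furan carbon next to the furan oxygen; the two ring positions flanking C3 carry hydrogen. The four atoms C3, O6, C1 and S8 form an open chain in this structure. On the other side of the arrow stands `C[C:1]([S:8][c:3]1ccc(-c2ccco2)cc1)=[O:6]`. The step drawn here, read from left to right, is a 1,3 shift of an aryl group from oxygen to sulfur in O-aryl thiono compounds. At C3, C3-O6 breaks and C3-S8 forms. O6-C1 rises to a double bond, and C1-S8 drops to a single bond. The new connection leaves S8 as a bridge with single bonds to C1 and C3, and O6 as a terminal oxygen on C1, which is now a carbonyl carbon. C3 bears sulfur where the reactant had oxygen. Both structures are neutral, with no formal charge on any atom. The geometries come from B3LYP-D3(BJ)/def2-SVP; the barriers, electronic energies in the gas phase, count from the reactant at its lowest located minimum. -2.1 kcal/mol: by so much this step's barrier moves from B3LYP-D3(BJ)/def2-SVP, 41.8 kcal/mol, to B3LYP-D3(BJ)/def2-TZVP, 39.7 kcal/mol. Its class, 253 steps computed alike, has a median of -2.3 kcal/mol for that change, with eight of ten from -2.5 kcal/mol to -1.9 kcal/mol: this step lies inside that span. On a next step computed alike the B3LYP-D3(BJ)/def2-SVP barrier and the class's median together estimate the barrier that B3LYP-D3(BJ)/def2-TZVP would give, allowance 0.4 kcal/mol: for eight of ten or more of the counted steps the allowance was enough. This step's own barriers, 41.8 kcal/mol at B3LYP-D3(BJ)/def2-SVP and 39.7 kcal/mol at B3LYP-D3(BJ)/def2-TZVP, differ by 2.1 kcal/mol; the class's median added gives a sum of 39.5 kcal/mol, 0.2 kcal/mol away: within the allowance. This step belongs to the 253 steps counted.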